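Study notes on one step, as drawn: `[N-:8]=[N+:5]=[O:2].CC(=O)OC[C:7]1=[CH:4]CCC1>>CC(=O)OC[C@:7]12CCC[C@H:4]1[O:2][N:5]=[N:8]2`.

The forecaster thought the small three-atom molecule on the left a very poor reactant for the ring double bond.

As drawn, from left to right, this step is a 1,3-dipolar cycloaddition of nitrous oxide to an alkene.

Partner A is `[N-:8]=[N+:5]=[O:2]`, which bears O2, N5 and N8, and partner B is `CC(=O)OC[C:7]1=[CH:4]CCC1`, which bears C4 and C7.

The drawing comes next. In partner B, C7 and C4 are joined by the double bond of a five-membered carbon ring. C7 carries the acetoxymethyl group, and C4 carries one hydrogen. In partner A the chain runs N8, N5, O2, with a formal positive charge on N5 and a formal negative charge on N8. Two bonds form: O2-C4 and N8-C7. On the product side, C4-C7 drops to a single bond, and O2-N5 drops to a single bond. The new ring holds C7, C4, O2, N5 and N8, and it shares C4-C7 with the carbon ring.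

The forecaster reasoned that bending partner A would cost energy that it would not recover well. It reasoned that the loss of translational and rotational entropy of two molecules would come on top of that cost. One number for the barrier would have to hold both costs.

In the forecaster's view the lengths would hang on C7. The forecaster judged the ester group too remote to do much electronically. It reasoned that the group would still make C7 the more substituted carbon. It argued that C7 would also have the smaller orbital coefficient of the two alkene carbons. So N8-C7 should be the longer of the two forming bonds. The forecaster took the oxygen for the more electrophilic end (probably a mistake, since in nitrous oxide that is normally the terminal nitrogen) and pictured it coming in closer to the less substituted C4.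

That leaves the position of the saddle point on the path. The forecaster reasoned from the barrier and from the modest stabilization of the adduct toward a central transition state. Both forming bonds should then be partly made, with neither at its final length.

Now the calculation. Unless something else is named, an energy here is a free energy (low modes after Grimme, 1 atm) at ωB97M-V/def2-TZVP on geometries from B3LYP-D3(BJ)/def2-SVP in the gas phase, and a barrier is counted from the separated molecules.

Frontier orbitals come first, since the two partners can pair up in two directions.

The gap from the HOMO of partner A to the LUMO of partner B at B3LYP-D3(BJ)/def2-SVP, 9.5 eV, is larger than the gap from the HOMO of partner B to the LUMO of partner A at B3LYP-D3(BJ)/def2-SVP, 6.1 eV.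

How high is the climb? Keeping the structures of the saddle point and of the minima on both sides as B3LYP-D3(BJ)/def2-SVP gave them, the barrier in free energy (low modes after Grimme, 1 atm) above the separated molecules in the gas phase is 32.1 kcal/mol at B3LYP-D3(BJ)/def2-SVP, 36.3 kcal/mol at PBE0-D3(BJ)/def2-TZVP, 36.9 kcal/mol at ωB97X-D/def2-SVP, 41.4 kcal/mol at ωB97X-D/def2-TZVP and 38.0 kcal/mol at ωB97M-V/def2-TZVP. The blind forecast of 37.0 kcal/mol for the barrier in free energy (low modes after Grimme, 1 atm) above the separated molecules at ωB97M-V/def2-TZVP//B3LYP-D3(BJ)/def2-SVP in the gas phase was 1.0 kcal/mol too low, which counts as a hit.

Across the whole step the calculation has a reaction energy in free energy (low modes after Grimme, 1 atm) between the separate, relaxed molecules of the two sides at ωB97M-V/def2-TZVP//B3LYP-D3(BJ)/def2-SVP in the gas phase that comes to -1.2 kcal/mol.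

Two continuum media get a quick check in these notes. Going from the gas phase to the SMD (solvation model based on density) continuum model of acetonitrile at B3LYP-D3(BJ)/def2-SVP, in electronic energy, moves the barrier, counted from the separated molecules, by 0.3 kcal/mol, which counts as about the same. Going from the gas phase to the SMD (solvation model based on density) continuum model of toluene at B3LYP-D3(BJ)/def2-SVP, in electronic energy, moves the barrier, counted from the separated molecules, by 0.0 kcal/mol, which counts as about the same.

Next, the saddle point itself, one forming bond at a time. The optimised structure has O2-C4 measuring 2.12 Å at the transition state. The forecast of 2.02 Å for O2-C4 was 0.10 Å too short, which counts as a hit. Next comes O2-C4 measuring 1.45 Å at the product end of the path.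

On the nitrogen side the structure shows N8-C7 measuring 2.06 Å at the transition state. The forecast of 2.30 Å for N8-C7 was 0.24 Å too long. The guess that N8-C7 would be the longer of the two forming bonds does not hold. The closed ring then has N8-C7 measuring 1.49 Å at the product end of the path.

Charge and bond order are what remain. By bond order is meant the Wiberg bond order in the IAO basis, by charge the IAO charge, at B3LYP-D3(BJ)/def2-SVP.

Between the two partners at the saddle point, partner B has given up 0.18 e of charge at the transition state, and partner A has taken up 0.18 e of charge at the transition state. On C4 the calculation has -0.13 e on C4 at the reactant end of the path and -0.06 e on C4 at the transition state.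

The two new contacts show an O2-C4 bond order of 0.31 and an N8-C7 bond order of 0.39. Of the bonds already present, the same structure has an O2-N5 bond order of 1.40, a C4-C7 bond order of 1.44 and an N8-N5 bond order of 2.09.

How far have the new bonds come? O2-C4 has covered 34% of the way to its product bond order, and N8-C7 has covered 41% of the way to its product bond order. On average the two forming bonds stand at 37% of their change in bond order, and the calculation gives a synchronicity of 0.90 at the transition state.

Along the path the bonds change in one stage.

The blind forecast that the transition state would be central does not hold: this is an early transition state.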